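`Fc1ccccc1[C:1]#[N+:2][S-:3].c1csc([C:6]#[CH:7])c1>>Fc1ccccc1-[c:1]1[n:2][s:3][c:6](-c2cccs2)[cH:7]1`

`Fc1ccccc1[C:1]#[N+:2][S-:3].COC[C:6]#[CH:7]>>COC[c:6]1[s:3][n:2][c:1](-c2ccccc2F)[cH:7]1`

As drawn, from left to right, either reaction is a 1,3-dipolar cycloaddition of a nitrile sulfide to an alkyne.

The single change between the two sits on C6, one of the two alkyne carbons. The 2-thienyl member has a thiophene ring there, joined through the ring carbon next to its sulfur. The methoxymethyl member has a methylene carbon there, and that methylene carries a methoxy group. Either group stands directly on an atom that gains a bond. The other alkyne carbon, C7, carries a hydrogen in both members.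

The nitrile sulfide is the same molecule in both members. Its chain runs C1, N2, S3, with a positive formal charge on N2 and a negative one on S3. C1 carries a benzene ring, and a fluorine sits on the ring position next to the carbon bonded to C1.

Two bonds form in each reaction: C1-C7 and S3-C6. No bond is drawn as breaking. C1-N2 and C7-C6, both triple as drawn in the reactants, end up as bonds of the new ring.

Each product is an isothiazole, a five-membered ring with sulfur and nitrogen side by side. The fluorophenyl ring stands on C1, the hydrogen on C7, and the changed group on C6, which is now bonded to S3.

A barrier means, for both members, the height above the separated molecules; the geometries come from B3LYP-D3(BJ)/def2-SVP for both levels; which barrier is the lower is said only for gaps over 1.0 kcal/mol; the barriers are given in electronic energy, in the gas phase.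

At M06-2X/def2-TZVP the calculation gives 13.3 kcal/mol for the 2-thienyl member and 10.9 kcal/mol for the methoxymethyl member; the gap is 2.4 kcal/mol, and the lower barrier is the methoxymethyl member's.

For the 2-thienyl member the barrier at ωB97M-V/def2-TZVP is 11.6 kcal/mol, for the methoxymethyl member it is 9.1 kcal/mol: the methoxymethyl member has the lower barrier, by 2.5 kcal/mol.

The 2-thienyl member's barrier moves by -1.7 kcal/mol from M06-2X/def2-TZVP to ωB97M-V/def2-TZVP, the methoxymethyl member's by -1.8 kcal/mol: the gap (the methoxymethyl member's barrier less the 2-thienyl member's) goes from -2.4 kcal/mol to -2.5 kcal/mol and so moves by 0.1 kcal/mol.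

Taking the counted pairs of the class together, 394 pairs of 307 reactions, a single barrier moves by a median of 1.9 kcal/mol, the gap of a pair by a median of 0.1 kcal/mol, signs left aside; eight of ten gaps stay within 0.4 kcal/mol; the order that is called at M06-2X/def2-TZVP, in 146 pairs, stands at ωB97M-V/def2-TZVP in 120, is turned round in none and is too close to call in 26; this pair is among those counted.

Where a further pair of the class comes in, the gap at M06-2X/def2-TZVP carries over to ωB97M-V/def2-TZVP as it is, within 0.4 kcal/mol in eight cases of ten; against a gap's 0.1 kcal/mol, a barrier's own median move is 1.9 kcal/mol: twice as much or more; what is counted is what the change of level does to a pair's gap, not the error of either level.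

For this pair the gap's move is 0.1 kcal/mol: within the 0.4 kcal/mol that covers eight cases of ten; the methoxymethyl member has the lower barrier at M06-2X/def2-TZVP and at ωB97M-V/def2-TZVP alike: the order holds.

How often such an estimate holds was counted on some computed cases of the class; for further cases it may hold less often.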